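`C[C:2](C)=[S+:9][O-:5].C[C:1]#[C:8]C1CCC1`

What happens in this step, atom by atom, and what reaction energy goes with it?

The bonds change in a ring of five atoms, C2, S9, O5, C8 and C1, and the step as drawn is `C[C:2](C)=[S+:9][O-:5].C[C:1]#[C:8]C1CCC1>>C[C:2]1(C)[S:9][O:5][C:8](C2CCC2)=[C:1]1C`. The step drawn here, read from left to right, is a 1,3-dipolar cycloaddition of a sulfine (a thiocarbonyl oxide) to an alkyne.

The sulfine, `C[C:2](C)=[S+:9][O-:5]`, has two methyl groups on C2, which is double-bonded to S9. S9 bears a formal positive charge, and O5, singly bound to S9, bears a formal negative charge. The alkyne, `C[C:1]#[C:8]C1CCC1`, has a triple bond between C1 and C8, with a methyl group on C1 and a cyclobutyl group on C8. The product, `C[C:1]1=[C:8](C2CCC2)[O:5][S:9][C:2]1(C)C`, is one neutral molecule that holds the five-membered ring. Two bonds form: C2-C1 joins the sulfine's carbon to the methyl-bearing alkyne carbon, and O5-C8 joins the sulfine's oxygen to the cyclobutyl-bearing alkyne carbon. C2-S9 drops to a single bond. C1-C8, triple in the alkyne, is drawn double in the product. The formal charges on S9 and O5 are gone from the product's drawing.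

The class is one in which two molecules become one; a reaction energy here is the product side's energy less the reactant side's, taken between the separate, relaxed molecules of the two sides; the geometries, the harmonic frequencies and the energies all come from one level, B3LYP-D3(BJ)/def2-SVP in the gas phase; free energies are for ideal gases at 298.15 K, each species at 1 atm. This step's reaction energy is -57.1 kcal/mol in electronic energy and -39.0 kcal/mol in free energy: a correction of +18.1 kcal/mol. The entropy term alone comes to +15.1 kcal/mol: the product is one molecule where two moved and turned freely, and that motion is now vibration; zero-point energy and thermal enthalpy make up the other +3.0 kcal/mol of the correction. Over 22,021 computed steps of every class in which two molecules become one (up to 28 non-hydrogen atoms), the median of the corrections is +18.1 kcal/mol and four in five fall between +16.1 kcal/mol and +19.7 kcal/mol; without a class to go by, the estimate is the electronic reaction energy plus 18.1 kcal/mol, give or take 2.0 kcal/mol. The margin is too narrow for some kinds of joining, though, whose correction is only about 15 kcal/mol. Set apart as this class, 679 counted steps show a median correction of +17.8 kcal/mol, with +16.3 kcal/mol to +19.2 kcal/mol for four in five; the step told here stands inside that range. To estimate the reaction energy in free energy of a further step of this class, add 17.8 kcal/mol to its electronic reaction energy and allow 1.5 kcal/mol, as far as that range reaches from the median; what the margin covers is the correction's spread, not the error of a reaction energy. For this step the coarser estimate, -39.0 kcal/mol, meets the computed value to the tenth. By the class's median, -57.1 kcal/mol plus 17.8 kcal/mol, the estimate for this step is -39.3 kcal/mol: a gap of 0.3 kcal/mol to the computed -39.0 kcal/mol, inside the class's margin of 1.5 kcal/mol; here the coarser rule comes nearer. Oxidised sulfur needs a larger basis than def2-SVP. With the geometries unchanged, a better level, ωB97M-V/def2-TZVP, gives this step an electronic reaction energy of -46.7 kcal/mol.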